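`CC(=O)[CH:2]=[N+:4]=[N-:1].C[C:9]([N+](=O)[O-])=[CH2:6]`

Five atoms form the ring in which the bonds change: C2, N4 and N1 of one molecule, C9 and C6 of the other, and in the transition state the acetyl carbonyl group is s-cis to the reacting double bond beside it. The whole reaction is drawn as `CC(=O)[CH:2]=[N+:4]=[N-:1].C[C:9]([N+](=O)[O-])=[CH2:6]>>CC(=O)[C@@H:2]1[N:4]=[N:1][C@@:9](C)([N+](=O)[O-])[CH2:6]1`. The three-atom unit belongs to diazoacetone, `CC(=O)[CH:2]=[N+:4]=[N-:1]`. C2 is its diazo carbon, and it carries one hydrogen and an acetyl group, whose carbonyl carbon is bonded directly to C2. N4, the central nitrogen, has a formal positive charge, and N1, the terminal nitrogen, has a formal negative charge. The two-atom unit belongs to an alkene with a nitro group, `C[C:9]([N+](=O)[O-])=[CH2:6]`. C9 is its substituted carbon, and it carries the nitro group, attached through nitrogen, and a methyl group. C6 is the methylene end, with two hydrogens. C2-C6 forms and joins the diazo carbon to the methylene end. N1-C9 forms and joins the terminal nitrogen to the substituted alkene carbon. These two new bonds close the ring in the same step. C2-N4 drops to a single bond, and C6-C9 drops to a single bond. The product, `CC(=O)[C@H:2]1[CH2:6][C@:9](C)([N+](=O)[O-])[N:1]=[N:4]1`, is a pyrazoline: a ring of five atoms in the sequence C2, N4, N1, C9, C6, with C6 bonded back to C2. N4 and N1 are neutral in it and are joined by a double bond. The acetyl group and the hydrogen stay on C2. The nitro and methyl groups stay on C9. C6 is a ring methylene between these two carbons. C2 and C9 each carry four different groups, so the drawn product has two stereocentres.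

This reaction's class has a card, which rests on 55 reactions of our own computing; each is, as drawn, a 1,3-dipolar cycloaddition of a diazo compound to an alkene, and has a path that joins its two ends; all of them are computed here along the path that bonds the substituted carbon of the alkene to the nitrogen end of the dipole, pair a diazo compound with a 1,1-disubstituted alkene, and vary in the group on the diazo carbon and in the second group on the carbon that bears a methyl group. At ωB97M-V/def2-TZVP//B3LYP-D3(BJ)/def2-SVP in the gas phase, all energies are electronic; a barrier counts from the separated molecules. On the card the middle eight tenths of the barriers run from 11.4 kcal/mol to 22.4 kcal/mol, around a median of 16.9 kcal/mol. The card's test on itself: each member is left out in turn and given the median of the others; the mean absolute error is 3.8 kcal/mol, and 31% of the estimates lie within two kcal/mol. The card's estimate for this reaction, made without it, comes to 16.9 kcal/mol. Calculated, the barrier is 15.0 kcal/mol. That lies inside the span of the card's middle eight tenths. At 1.9 kcal/mol too high, the estimate's miss is smaller than the card's mean error of 3.8 kcal/mol. At the saddle point, C2-C6: between 2.11 Å and 2.24 Å in eight of ten of the card's reactions, 2.20 Å by the card's estimate, 2.11 Å in the calculation; N1-C9: between 2.21 Å and 2.47 Å in eight of ten of the card's reactions, 2.33 Å by the card's estimate, 2.30 Å in the calculation. The saddle point is early, judged by how far the bond changes have come.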